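`CC(C)/[CH:9]=[S+:7]/[O-:8].O=C[CH:3]=[CH2:5]`

Two bonds have to be made, C9-C5 and O8-C3, and none has to break outright, in the reaction `CC(C)/[CH:9]=[S+:7]/[O-:8].O=C[CH:3]=[CH2:5]>>CC(C)[C@@H:9]1[S:7][O:8][C@H:3](C=O)[CH2:5]1`. The step drawn here, read from left to right, is a 1,3-dipolar cycloaddition of a sulfine (a thiocarbonyl oxide) to an alkene.

Which molecule carries the sulfur? It is the sulfine `CC(C)/[CH:9]=[S+:7]/[O-:8]`. Its reacting chain runs from C9 through S7 to O8: C9 is double-bonded to S7, S7 carries the formal positive charge, and O8 carries the formal negative charge. Besides S7, C9 bears one hydrogen and an isopropyl group.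

Which molecule brings the alkene? It is `O=C[CH:3]=[CH2:5]`, an aldehyde of three carbons. Its double bond joins C5, a methylene end, to C3, which bears one hydrogen and the formyl group. The formyl carbon and its oxygen carry no labels and stand outside the list of bonds that change.

Which atom joins which? The carbon end of the sulfine, C9, joins the methylene end, C5, through the new bond C9-C5. The oxygen end, O8, joins the carbon that bears the formyl group, C3, through the new bond O8-C3.

What becomes of the double bonds? C9-S7 drops to a single bond, and C5-C3 drops to a single bond. S7-O8 is drawn single on both sides of the reaction.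

What shape does the crossing take? At the saddle point the reacting atoms form a ring of five atoms, and the transition state is endo, with the formyl group's carbonyl s-trans to the reacting double bond C5-C3.

What is new in the product `CC(C)[C@@H:9]1[S:7][O:8][C@H:3](C=O)[CH2:5]1`? It holds a five-membered ring closed by the two new bonds, and the formal charges are gone. C9 bears the isopropyl group and C3 the formyl group, each with one hydrogen, and each is a stereocentre as drawn.

Geometries from B3LYP-D3(BJ)/def2-SVP; on them electronic energies in the gas phase, barriers from the separated molecules. From B3LYP/def2-SVP to B3LYP-D3(BJ)/def2-SVP this step's barrier goes from 15.8 kcal/mol to 7.4 kcal/mol: by -8.4 kcal/mol. The class's own record, 423 steps computed alike: a median move of -10.3 kcal/mol, eight of ten from -12.4 kcal/mol to -8.1 kcal/mol: this step lies inside that span. The barrier at B3LYP/def2-SVP with the class's median added came within 2.2 kcal/mol of the barrier at B3LYP-D3(BJ)/def2-SVP in eight of ten or more of these steps: allow for as much on a next step of the class. This step's own sum, 5.5 kcal/mol, misses its barrier at B3LYP-D3(BJ)/def2-SVP by 1.9 kcal/mol: within the allowance. The def2-SVP basis is too small for the bonds of oxidised sulfur. B3LYP-D3(BJ)/def2-SVP puts this step's barrier too low: on the same geometries ωB97M-V/def2-TZVP gives 19.0 kcal/mol.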